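The forecaster thought at once of the one ring carbon that bears chlorine. The reaction as drawn is `COc1ccc(cc1)Cn1c2n[c:1](nc(-c3ccco3)c2cc1)[Cl:2].Fc1cc[c:8](cc1)[O-:4]>>n1[c:1]([O:4][c:8]2ccc(cc2)F)nc2n(Cc3ccc(OC)cc3)ccc2c1-c1ccco1.[Cl-:2]`. The change drawn is an attack of an anionic nucleophile on a halogen-bearing aromatic carbon. In the substrate, Cl2 stands on C1, a carbon of a six-membered ring with two nitrogens; in the 4-fluorophenoxide, O4 carries the negative charge and stands on C8. As drawn, C1-O4 forms and C1-Cl2 breaks.

The forecaster reasoned that both flanking nitrogens would pull electron density from C1 and carry the negative charge arriving in the ring. It reasoned that the nitrogen of the fused pyrrole ring would donate electrons into the pyrimidine and make this substrate less electrophilic than a simple chloropyrimidine. The forecaster expected no deep addition intermediate, given chloride as a good leaving group and a stabilised aryloxide as the nucleophile. It pictured a single transition state like an adduct that was losing chloride. The forecaster argued that the fluorine would weaken the nucleophile a little. It assumed that association of the partners would give the barrier no help, and that the bound pair would have to give up favourable contacts as it tightened. The forecaster judged that these points together would set the barrier. At the saddle point it expected C1-O4 to be well formed but clearly longer than a normal aryl ether bond. It expected C1-Cl2 to be moderately stretched, since much of the chloride departure should come only after oxygen had largely bonded to the ring carbon.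

The structures and energies were taken from a neural network potential, OrbMol v2. In what follows, the measure is gas-phase free energy (298 K, 1 atm, low modes after Grimme), from the complex of the two partners.

Now the height of the step. The reaction as drawn has an 18.6 kcal/mol barrier. The blind guess of 16.0 kcal/mol for the barrier turned out 2.6 kcal/mol too low. Its overall balance comes as a reaction energy of -17.1 kcal/mol, between the minima at either end, where the products remain together as one complex. The barrier starts from one arrangement and conformer of the partners, and a lower one may exist.

The new bond to oxygen is the next question. The optimised saddle point shows C1-O4 of length 1.71 Å in the transition structure. The guess of 1.90 Å for C1-O4 came out 0.19 Å too long. The same bond shows C1-O4 at 1.35 Å at the path's end.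

Two further measures describe the saddle point: GFN2-xTB supplied charges and Wiberg bond orders. The calculation returns C1-O4 with a bond order of 0.56 at the saddle, beside C8-O4 with a bond order of 1.16. On the charges, the 4-fluorophenoxide has given up electron density at the saddle point, and the substrate has taken up electron density at the saddle point.

The bond to chlorine remains, with C1-Cl2 with a bond order of 0.88 at the transition state. In the reactant the structure has C1-Cl2 at 1.75 Å at the reactant end, and the saddle point shows a C1-Cl2 separation of 1.80 Å at the saddle point. The guess of 2.10 Å for C1-Cl2 proved 0.30 Å too long. The potential aims to copy ωB97M-V in def2-TZVPD. The energy of the saddle point was lowered by three tenths of a kcal/mol, to agree with DFT on similar steps.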